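`CC(C)N1C(n2ccnc2)=Nc2ccccc2[C@@H]1C[C:2](C)=[O:3].[RuH:6]<-1<-2<-3<-4<-5<-6(<-[cH]7[cH]1[cH]5[cH]2[cH]3[cH]47)[N](CC[NH2:4]6)S(C)(=O)=O`

The organic partner is a methyl ketone: C2-O3 is the carbonyl, and C2 hangs by a methylene from a ring carbon of a ring fused to benzene, a ring that also carries an isopropyl group and an imidazolyl group. Here is the step, ketone and ruthenium complex together: `CC(C)N1C(n2ccnc2)=Nc2ccccc2[C@@H]1C[C:2](C)=[O:3].[RuH:6]<-1<-2<-3<-4<-5<-6(<-[cH]7[cH]1[cH]5[cH]2[cH]3[cH]47)[N](CC[NH2:4]6)S(C)(=O)=O>>CC(C)N1C(n2ccnc2)=Nc2ccccc2[C@@H]1C[C@H:2](C)[OH:3].[Ru:6]<-1<-2<-3<-4<-56([N](CC[NH:4]6)S(C)(=O)=O)<-[cH]6[cH]1[cH]2[cH]5[cH]3[cH]64`

The change drawn is a transfer of two hydrogens, one from ruthenium and one from nitrogen, to a carbonyl group. At the start Ru6 bears benzene and a mesylated ethylenediamine. Ru6 also holds H6 and is bonded to N4, which holds H4. A neural network potential named OrbMol v2 supplied both energies and geometries. By the drawing, C2-H6 and O3-H4 form while Ru6-H6 and N4-H4 break. This is a single step of the cycle, from a complex treated as already formed. The two molecules form a single complex at the start and at the end.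

The forecaster saw the drawing, the kind of step, the method and a note on the starting form, but no number. It reasoned that the hydride H6 and the protic H4 could cross the carbonyl together through a ring, with O3 first accepting a hydrogen bond from H4 to pre-organise the start. The forecaster judged benzene a weak donor and the mesyl group a drain on the amido nitrogen, which it took to make H6 less hydridic but H4 more acidic. It considered C2 fairly electrophilic, an aliphatic ketone carbon with no conjugation to lose, though it allowed some strain from the neighbouring ring. It expected hydride transfer to lead, with H6 shared between Ru6 and C2 at the transition state while H4 had moved little. It reasoned that a hydrogen-bonded start and a compact transition state left only a low climb. It weighed the cost of the unsaturated metal amide against the new alcohol and its contact with N4 and the metal, and judged the step nearly balanced, slightly uphill.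

Now for what the calculation found, starting with the moving hydrogens. At the transition state C2-H6 is 1.23 Å, and Ru6-H6 is 1.87 Å at the saddle point. At the transition state O3-H4 reads 1.28 Å, and N4-H4 is 1.21 Å at the saddle point. H4 has thus moved further than the forecaster expected. At the transition state the hydride lies nearer to carbon than to the metal but still bridges both, and the proton is on the move. O3-C2 comes to 1.33 Å at the saddle point, and at the transition state Ru6-N4 reads 2.08 Å. The angle Ru6-H6-C2 is 151° at the transition state, and the angle N4-H4-O3 is 167° at the saddle point. Scoring the forecast, for C2-H6 in the transition structure the guess stood at 1.58 Å, 0.35 Å too long, and for Ru6-H6 at the saddle point the forecast came to 1.71 Å, 0.16 Å too short. No bond lengths are given for the start and the end, as too few were checked.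

OrbMol v2 aims to copy ωB97M-V/def2-TZVPD, and a small network trained at that level on similar steps corrected its electronic energies. Electronic energies include no zero-point energy, while a hydrogen moves in this step. Gas-phase electronic energy is meant, measured from the starting form. The calculation shows an activation barrier of 21.0 kcal/mol. The start is one located arrangement of the partners, in one conformer, which need not be the lowest. The second minimum sits 8.4 kcal/mol above the first, which leaves a barrier of 12.6 kcal/mol for the way back. For the barrier the guess was 10.0 kcal/mol, 11.0 kcal/mol too low. For end minus start the guess came to 3.0 kcal/mol, 5.4 kcal/mol too low. A stop on the way, at an ion pair in which only the hydride has moved, is not ruled out by this method, and it would mean a second saddle point.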